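`C[N-:2][N+:1]#[C:7]C(F)(F)F.COC[CH:5]=[C:4](C)C>>COC[C@@H:5]1[C:7](C(F)(F)F)=[N:1][N:2](C)[C:4]1(C)C`

`C[N-:2][N+:1]#[C:7]C(F)(F)F.C[C:4](C)=[CH:5]C(=O)C(F)(F)F>>C[N:2]1[N:1]=[C:7](C(F)(F)F)[C@H:5](C(=O)C(F)(F)F)[C:4]1(C)C`

As drawn, from left to right, either reaction is a 1,3-dipolar cycloaddition of a nitrile imine to an alkene.

The single change between the two structures is the group on C5 of the alkene: a methoxymethyl group in the methoxymethyl member, a trifluoroacetyl group in the trifluoroacetyl member. In the methoxymethyl member, C5 carries a methylene carbon that bears a methoxy oxygen; in the trifluoroacetyl member, C5 carries a carbonyl carbon that bears a trifluoromethyl group. The nitrile imine is the same molecule in both members: a chain of N2, N1 and C7, with a methyl group and a formal negative charge on N2, a formal positive charge on N1, and a trifluoromethyl group on C7. In either alkene, C5 holds one hydrogen and is double-bonded to C4, which holds two methyl groups. Two bonds form, C7-C5 and N2-C4, and no bond is drawn as breaking outright. C5-C4 drops to a single bond, and C7-N1, drawn triple in the nitrile imine, is drawn double in the product. The changed group stands directly on C5, one end of a new bond. Each product is a five-membered ring of N2, N1, C7, C5 and C4 that keeps the methyl group on N2, the trifluoromethyl group on C7, the two methyl groups on C4 and the changed group on C5.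

Both members' barriers are counted from the separated molecules; gaps of 1.0 kcal/mol or less are left uncalled; the energies at both levels rest on the geometries optimised at B3LYP-D3(BJ)/def2-SVP; the barriers are given in electronic energy, in the gas phase.

At M06-2X/def2-TZVP one finds a barrier of 9.1 kcal/mol for the methoxymethyl member and of 7.7 kcal/mol for the trifluoroacetyl member; the gap is 1.4 kcal/mol, and the lower barrier is the trifluoroacetyl member's.

At ωB97M-V/def2-TZVP the calculation gives 7.0 kcal/mol for the methoxymethyl member and 5.5 kcal/mol for the trifluoroacetyl member: the trifluoroacetyl member has the lower barrier, by 1.5 kcal/mol.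

From M06-2X/def2-TZVP to ωB97M-V/def2-TZVP the methoxymethyl member's barrier moves by -2.1 kcal/mol and the trifluoroacetyl member's by -2.2 kcal/mol; taken as the trifluoroacetyl member's barrier less the methoxymethyl member's, the gap is -1.4 kcal/mol at M06-2X/def2-TZVP and -1.5 kcal/mol at ωB97M-V/def2-TZVP, a move of 0.1 kcal/mol.

Across 113 counted pairs of 141 reactions in this class, barriers move by 1.5 kcal/mol in the median, gaps by 0.2 kcal/mol, each taken without its sign; in eight of ten pairs the gap moves by 0.3 kcal/mol at most; 80 of the pairs have a gap that is called at M06-2X/def2-TZVP: at ωB97M-V/def2-TZVP the order is kept in 79 of these, turned round in none and too close to call in 1; this pair is among those counted.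

As for a further pair of this class, the gap at ωB97M-V/def2-TZVP is estimated as the gap at M06-2X/def2-TZVP, plus or minus 0.3 kcal/mol in eight cases of ten; a single barrier is another matter: its median move, 1.5 kcal/mol, is at least twice the gap's, 0.2 kcal/mol; what is counted is what the change of level does to a pair's gap, not the error of either level.

With 0.1 kcal/mol, the move of this pair's gap lies within the allowance of 0.3 kcal/mol; the order of the two holds, with the trifluoroacetyl member the lower at M06-2X/def2-TZVP as at ωB97M-V/def2-TZVP.

How often such an estimate holds was counted on some computed cases of the class; for further cases it may hold less often.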